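What changes, bond by bond, when these two molecules meet?

Read the groups off the drawing: `[CH2:6]=[O+:2][O-:7].CO[C:5](C)=[CH2:1]>>CO[C@:5]1(C)[CH2:6][O:2][O:7][CH2:1]1`. As drawn, from left to right, this step is a 1,3-dipolar cycloaddition of a carbonyl oxide to an alkene.

On the left, the carbonyl oxide is a chain of three heavy atoms: C6 is a methylene end with two hydrogens, O2 in the middle carries the formal positive charge, and O7 at the other end carries the formal negative charge. Its partner is the alkene, where C5 bears a methyl group and a methoxy group, and C1 is an unsubstituted methylene end. On the right stands one molecule with no formal charges, a five-membered ring of C5, C6, O2, O7 and C1, with the two oxygens adjacent. The new bonds are C6-C5 and O7-C1. No bond breaks outright: C6-O2 drops to a single bond, and C5-C1 drops to a single bond. C5, now a ring atom, is drawn with a stereo mark, but it is not a stereocentre: only the atom labels tell its two ring arms apart.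

The comparison is of electronic energies in the gas phase; each reaction energy is taken between the separate, relaxed molecules of the two sides; one set of geometries, optimised at B3LYP-D3(BJ)/def2-SVP, serves both levels. The reaction energy of this step is -54.1 kcal/mol at B3LYP/def2-SVP, -59.3 kcal/mol at B3LYP-D3(BJ)/def2-SVP: the reaction energy shifts by -5.2 kcal/mol. Within the class, over 241 counted steps, shifts run from -6.5 kcal/mol to -4.5 kcal/mol in eight cases of ten, with a median of -5.2 kcal/mol; among those counted, this step lies inside that span. As to a further step of the class, the estimate of the reaction energy at B3LYP-D3(BJ)/def2-SVP is the value at B3LYP/def2-SVP less 5.2 kcal/mol, with a margin of 1.3 kcal/mol, as far as that span reaches from the median; that margin is on the change of level alone. Worked on this step, -54.1 kcal/mol less 5.2 kcal/mol makes -59.3 kcal/mol: the value at B3LYP-D3(BJ)/def2-SVP, to the tenth.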